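`O=[C:1]([N:3]=[N+:4]=[N-:5])[C:6]1(c2ccccc2F)CC1`

The carbonyl carbon C1 of the acyl azide `O=[C:1]([N:3]=[N+:4]=[N-:5])[C:6]1(c2ccccc2F)CC1` carries three neighbours as drawn: the carbonyl oxygen, the azide nitrogen N3 and the quaternary carbon C6. The azide group is a chain of three nitrogen atoms, N3, N4 and N5, with a formal positive charge on the central atom N4 and a formal negative charge on the terminal atom N5. C6 is a member of a cyclopropane ring and also bears an ortho-fluorophenyl group, whose fluorine stands on the benzene carbon next to the one bonded to C6. The cyclopropane ring holds three carbon atoms, two of them methylene groups. C6 carries no hydrogen: its four neighbours are all carbon atoms. The reaction as drawn is `O=[C:1]([N:3]=[N+:4]=[N-:5])[C:6]1(c2ccccc2F)CC1>>[N:5]#[N:4].O=[C:1]=[N:3][C:6]1(c2ccccc2F)CC1`. The step drawn here, read from left to right, is a Curtius rearrangement.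

One molecule stands on the left and two on the right: dinitrogen `[N:5]#[N:4]` and the isocyanate `O=[C:1]=[N:3][C:6]1(c2ccccc2F)CC1`. Reading the labels from one side to the other, one bond forms and two break. The new bond is C6-N3, which joins the cyclopropane carbon to the azide nitrogen nearest the carbonyl group. C6-C1 breaks, and with it the link between the carbonyl carbon and the cyclopropane ring is gone. N3-N4 breaks as well, and this separates the atoms N4 and N5 from the organic fragment as dinitrogen. Two further bonds change their order. C1-N3 rises to a double bond, which gives the chain of oxygen, C1 and N3 in the isocyanate group. N4-N5 rises to a triple bond in the departing dinitrogen. In the product, C1 has two neighbours, the oxygen and N3, and N3 has two neighbours, C1 and C6. C6 has exchanged a carbon neighbour, C1, for a nitrogen neighbour, N3, and it keeps the ortho-fluorophenyl group and both methylene carbons of the cyclopropane ring. The carbon-fluorine bond and the bonds within the two rings stand on neither list of changes.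

How far a bond has come means the share that it has made of its change in Wiberg bond order between the path's two ends; energies are electronic, at B3LYP-D3(BJ)/def2-SVP, in the gas phase, counted from the minimum at the reactant end of the path. 38.2 kcal/mol up to the saddle point, -44.3 kcal/mol from end to end of the path. At the saddle point C6-N3 measures 2.17 Å (bond order 0.16), C6-C1 measures 1.58 Å (bond order 0.76) and N3-N4 measures 1.77 Å (bond order 0.51). On the mean the three forming and breaking bonds have come 34% of their way at the saddle point; the 165 steps of its class computed alike show a median of 35%, eight of ten between 33% and 36%: this step lies at the lower edge of that span, within a point of its end. Halved at the median of their reaction energies, -47.7 kcal/mol, these steps show a median of 35% at the saddle points of the more downhill half and of 35% in the other half: within a point of each other: in this class the two halves do not part; this step is of the less downhill half. Over 87 classes computed alike the classes' saddle points lie at a median of 27% in the most downhill third of the classes, by their median reaction energies (-107.9 kcal/mol to -31.5 kcal/mol), of 39% in the middle third and of 51% in the third at the uphill end (-9.5 kcal/mol to +39.7 kcal/mol); this step's class, at -47.7 kcal/mol, stands in the first third; for related steps textbooks know this direction, the more downhill the earlier the saddle point, as the Hammond postulate. In this step's class the bonds have come within 2 points of the class's median in eight of ten or more of the steps: so much to allow for on a next step of the class. This step's barrier is better taken from ωB97M-V/def2-TZVP, which on the same geometries gives 30.8 kcal/mol. For steps of this kind ωB97M-V/def2-TZVP puts the reaction energy about 8 kcal/mol lower than B3LYP-D3(BJ)/def2-SVP does, which would make it about -52 kcal/mol for this step. At ωB97M-V/def2-TZVP the median reaction energy for this step's class would be about -56 kcal/mol in place of -47.7 kcal/mol.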